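`C[C:10](Cl)=[CH2:8].N#Cc1cccc([C:6](=[O:9])[O:3][OH:1])c1>>C[C@:10]1(Cl)[CH2:8][O:1]1.N#Cc1cccc([C:6]([OH:9])=[O:3])c1`

`C[C:10](CO)=[CH2:8].N#Cc1cccc([C:6](=[O:9])[O:3][OH:1])c1>>C[C@@:10]1(CO)[CH2:8][O:1]1.N#Cc1cccc([C:6]([OH:9])=[O:3])c1`

The two reactions shown share their class: either one, taken from left to right as drawn, is an epoxidation of an alkene by a peracid (the Prilezhaev reaction).

The single change between the two structures is the group on C10: a chlorine atom in the chloro member, a hydroxymethyl group in the hydroxymethyl member. On the left-hand side of each reaction stand two molecules: an alkene, with a methyl group and the varied group on one alkene carbon and a terminal methylene as the other, and a peracid whose benzene ring also bears a cyano group. On the right-hand side stand an epoxide, a three-membered ring of two carbons and one oxygen, and a carboxylic acid.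

For both members alike, the right-hand side has three bonds that the left-hand side lacks: C8-O1 and C10-O1, which close the ring, and H1-O9. The bonds O1-H1 and O1-O3 are gone. C8-C10 drops to a single bond. In the acid, O3-C6 rises to a double bond and C6-O9 drops to a single bond.

The varied group stands on C10 on both sides, directly on an atom whose bonds change: an alkene carbon on the left, a ring carbon bonded to O1 on the right. In the chloro member the chlorine atom itself is bonded to C10. In the hydroxymethyl member a methylene carbon is bonded to C10, and the hydroxyl oxygen stands two bonds from C10.

Both reaction energies are defined alike: the difference between the separate, relaxed molecules of the two sides, with the left-hand side subtracted; a difference of 1.0 kcal/mol or less is too close to call; above that, the lower reaction energy is the more negative or less positive one; what is compared throughout is the electronic reaction energy at B3LYP-D3(BJ)/def2-SVP; the four numbers rest on the structures optimised in the gas phase.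

In the gas phase the reaction energy of the chloro member is -50.1 kcal/mol and that of the hydroxymethyl member -53.8 kcal/mol: a difference of 3.7 kcal/mol, and the hydroxymethyl member lies lower.

The reaction energies in a conductor-like polarizable continuum model of acetonitrile are -52.8 kcal/mol (the chloro member) and -55.1 kcal/mol (the hydroxymethyl member): a difference of 2.3 kcal/mol, and the hydroxymethyl member lies lower.

The difference, the hydroxymethyl member's reaction energy less the chloro member's, is what a formal exchange would cost or give: the hydroxymethyl member's reaction forwards together with the chloro member's backwards.

From the gas phase to the conductor-like model of acetonitrile, -2.7 kcal/mol is the shift of the chloro member's reaction energy and -1.3 kcal/mol that of the hydroxymethyl member's; the difference was -3.7 kcal/mol and becomes -2.3 kcal/mol: a change of 1.4 kcal/mol.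

The count for this class covers 570 pairs built from 412 reactions: this change of medium shifts a reaction energy by 2.7 kcal/mol and the difference within a pair by 0.3 kcal/mol, median sizes; in eight pairs out of ten the difference changes by at most 0.8 kcal/mol; ranking is possible in the gas phase for 314 pairs: in the conductor-like model of acetonitrile the ranking comes out the same in 288, opposite in none, too close to call in 26; that count includes this pair.

Given a further pair from this class, estimate the difference in the conductor-like model of acetonitrile by the one in the gas phase; eight times out of ten the two lie within 0.8 kcal/mol; in 288 of the 314 ranked pairs the lower member stays the same; the 0.3 kcal/mol of a difference compares with 2.7 kcal/mol for a reaction energy on its own: at least double; what is measured is the change of medium, not the error of the continuum model.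

For this pair the rule is off by 1.4 kcal/mol, a miss outside the 0.8 kcal/mol that covers eight pairs in ten; the ranking is the same both times: the hydroxymethyl member lies lower in the gas phase and in the conductor-like model of acetonitrile.

How often such an estimate holds was counted on some computed cases of the class; for further cases it may hold less often.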